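For `N/[C:7](O)=[CH:3]\C[CH:8]=O>>N[C@@H:7](O)[C@H:3]1C[C:8]1=O`, how far does the barrier depend on the kind of calculation, does this step go with the others of its class, and what should I allow for on a next one? The bonds that change in this step: a carbon-carbon bond forms, a carbon-hydrogen bond forms, a carbon-hydrogen bond breaks and a carbon-carbon double bond becomes a single bond; the members of its class, steps that start from one molecule, drawn from a public data set and recomputed here, share this pattern. The class takes in which changing bonds share an atom and leaves out all else in a structure; in size the members go up to 9 non-hydrogen atoms.

C7-H8 and C8-C3 have to be made and C8-H8 has to be broken, while C7-C3 drops to a single bond. Let us read the reactant patiently: it is an open chain of four carbon atoms. At one end stands C7, which carries an amino group and a hydroxy group and is doubly bonded to C3. C3 carries one hydrogen and is joined to a methylene carbon. That methylene carbon is joined in turn to C8, the aldehyde carbon at the other end of the chain, which carries a doubly bonded oxygen and H8. At the saddle point the reacting atoms C7, C3, C8 and H8 form a ring of four atoms. The product is a cyclopropanone: its new three-membered ring holds C3, C8 and the methylene carbon, with C8 as the ketone carbon. C3 now bears C7 as a substituent outside the ring, and C7 bears the amino group, the hydroxy group and the former H8.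

Counted from the minimum at the reactant end of the path: electronic energies, gas phase, geometries from B3LYP-D3(BJ)/def2-SVP throughout. At M06-2X/def2-TZVP this step's barrier is 69.1 kcal/mol, at ωB97M-V/def2-TZVP 69.7 kcal/mol: a move by +0.6 kcal/mol. Its class, 53 steps computed alike, has a median of -0.5 kcal/mol for that change, with eight of ten from -2.0 kcal/mol to +0.8 kcal/mol: this step lies inside that span. A small median move, -0.5 kcal/mol: the allowance is what to mind; for a next step of this class computed alike, add the class's median to its barrier at M06-2X/def2-TZVP and allow 1.5 kcal/mol either way for the barrier at ωB97M-V/def2-TZVP: of the steps counted, eight of ten or more bear that out. This step's own two misses: 0.6 kcal/mol with nothing added, 1.1 kcal/mol with the median added (68.6 kcal/mol against 69.7 kcal/mol); the second is within the allowance; here the barrier at M06-2X/def2-TZVP taken as it is lies nearer than the sum. This step is one of the 53 steps counted.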